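`C[C:4]1=[CH:5][C:1](=O)[C@@H:6]1C1CCC1`

The question: how high is the barrier of the step below, how long is C1-C6 at its transition state, and where along the path does that transition state lie?

The forecaster could see the structures, the bonds that change, the level and the medium; it saw no number of the calculation. The step as drawn is `C[C:4]1=[CH:5][C:1](=O)[C@@H:6]1C1CCC1>>C/[C:4]([CH:5]=[C:1]=O)=[CH:6]\C1CCC1`. As drawn, from left to right, this step is an electrocyclic ring opening of a cyclobutenone to a vinylketene. The reactant is a four-membered ring. Its ring atoms are C1, C5, C4 and C6. C1 carries the carbonyl oxygen, C4 carries the methyl group and is doubly bonded to C5, and C6 is a saturated carbon bearing a hydrogen and the cyclobutyl group. In the product the ring is gone: C1-C6 breaks, C1-C5 rises to a double bond, C4-C6 rises to a double bond and C5-C4 drops to a single bond. C1 thereby becomes the central carbon of a ketene, doubly bonded to both C5 and oxygen.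

The forecaster thought that the opening of the ring and the forming ketene would drive the step. It reasoned that the methyl group on C4 would act as a spectator. The forecaster argued that the cyclobutyl group on C6 would donate into the partial positive and radical character developing there and would lower the barrier slightly. It assumed that no heteroatom lone pair would accelerate the opening strongly. The forecaster expected a barrier slightly below that of an unsubstituted cyclobutenone. The forecaster judged that the gain from the opened ring would be balanced by the loss of a sigma bond in favour of a cumulated pi bond. It reasoned that the step would be close to thermoneutral and that the transition state should sit midway along the path. C1-C6 should be stretched well beyond a single bond at that point and should still be partly intact.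

Now the calculation. What follows is electronic energy at PBE0-D3(BJ)/def2-SVP on geometries from B3LYP-D3(BJ)/def2-SVP in the gas phase wherever nothing else is named, with each barrier counted from the minimum at the reactant end of the path. The path runs in one stage. The energy balance of the step comes to a reaction energy of 6.4 kcal/mol in electronic energy between the minima at the two ends of the path at PBE0-D3(BJ)/def2-SVP//B3LYP-D3(BJ)/def2-SVP in the gas phase. The climb itself comes out as a barrier in electronic energy above the minimum at the reactant end of the path at PBE0-D3(BJ)/def2-SVP//B3LYP-D3(BJ)/def2-SVP in the gas phase that comes to 29.0 kcal/mol. The blind forecast of 29.0 kcal/mol for the barrier in electronic energy above the minimum at the reactant end of the path at PBE0-D3(BJ)/def2-SVP//B3LYP-D3(BJ)/def2-SVP in the gas phase is exactly the calculated value and counts as a hit.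

Next comes the breaking bond. The optimised structures carry a C1-C6 distance of 1.57 Å at the reactant end of the path and a C1-C6 distance of 2.11 Å at the transition state. The forecast of 2.10 Å for C1-C6 is 0.01 Å shorter than the calculated value and counts as a hit.

The remaining question concerns the electrons in these bonds. Charges are IAO charges and bond orders are Wiberg bond orders in the IAO basis, at B3LYP-D3(BJ)/def2-SVP. The saddle point shows C1-C6 with a bond order of 0.42 at the transition state, and C1-C6 has covered 57% of the way to its product bond order. The other changing bonds are C1-C5 with a bond order of 1.36, C4-C6 with a bond order of 1.32 and C5-C4 with a bond order of 1.37. As to the position of the transition state along the path, the blind forecast that the transition state would be central holds: the saddle point is central.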